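`C[CH2:2]C.O=[C:8]1CCC[NH:4]1`

Two methyl groups and two hydrogens, one of them H2, sit on C2 of propane, while C8 of the five-membered lactam carries the carbonyl oxygen, a ring methylene group and N4, and N4 carries one hydrogen and a ring methylene group of its own. With its labels, the step is drawn as `C[CH2:2]C.O=[C:8]1CCC[NH:4]1>>C[CH:2](C)[C:8](=O)CCC[NH2:4]`. In this step a carbon-carbon bond forms, a hydrogen-nitrogen bond forms, a carbon-hydrogen bond breaks and a carbon-nitrogen bond breaks; the steps of its class, steps that start from two molecules, taken from a public data set and computed anew, all share this pattern of bonds between the same elements. In the steps of one class the same bonds change and the same ones share an atom; the members have at most 10 non-hydrogen atoms. C2 is the secondary carbon of an alkane with no other functional group, whereas C8 and N4 are the carbon and nitrogen of the amide group within the ring. On the hydrogen's side of the step, C2-H2 breaks and N4-H2 forms. On the ring's side, C8-N4 breaks, opening the lactam between its carbonyl carbon and its nitrogen, and C2-C8 forms, linking propane to that carbonyl carbon. At the saddle point the reacting atoms C2, H2, N4 and C8 form a ring of four atoms. The product is an open-chain amino ketone: the carbonyl carbon C8 now bears an isopropyl group through C2, and N4, now the nitrogen of a primary amine, bears two hydrogens, one of them the former H2, at the end of a chain of three methylene groups. Gas phase, electronic energies, barriers from the separated molecules; the geometries come from B3LYP-D3(BJ)/def2-SVP. This step's barrier reads 74.9 kcal/mol at B3LYP-D3(BJ)/def2-SVP and 79.7 kcal/mol at ωB97M-V/def2-TZVP, a move by +4.8 kcal/mol. Eight of ten of the 130 steps of its class computed alike show a move between +3.1 kcal/mol and +6.4 kcal/mol, with a median of +4.6 kcal/mol: this step lies inside that span. What carries over to a next step computed alike is the barrier at B3LYP-D3(BJ)/def2-SVP plus the class's median, with an allowance of 1.8 kcal/mol, as an estimate of the barrier at ωB97M-V/def2-TZVP: in the class itself that held for eight of ten or more of the steps. For this step the sum of 74.9 kcal/mol and the median is 79.5 kcal/mol; the barrier at ωB97M-V/def2-TZVP is 79.7 kcal/mol, 0.2 kcal/mol away, within the allowance; without the median the distance is 4.8 kcal/mol. This step is itself among the 130 steps counted.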